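The question is which bonds change between which atoms in this step, and what sits at the reacting atoms. In `CC(=O)OC[C@H:9](C(C)C)[C:5](=O)[CH:2]=[N+:1]=[N-:7]>>CC(=O)OC[C@H:9](C(C)C)[CH:2]=[C:5]=O.[N:1]#[N:7]`, the stereocentre C9 bears a hydrogen, an isopropyl group and an acetoxymethyl group, and it is bonded to C5, the ketone carbon. As drawn, from left to right, this step is a Wolff rearrangement. The reactant is a diazo ketone: C5 carries the carbonyl oxygen and is bonded to C2, a carbon with one hydrogen, and C2 is doubly bonded to N1, which holds the positive formal charge, with N7 at the end holding the negative one. The products are a ketene and dinitrogen. C2-N1 breaks, and N1 leaves with N7 as dinitrogen, in which N1-N7 is a triple bond where the reactant draws a double one. C9-C5 breaks and C9-C2 forms. C5-C2 rises to a double bond. In the ketene, C2 bears its hydrogen and C9, and C5 bears C2 and the doubly bonded oxygen. The geometries are those optimised in the gas phase, and a solvent model enters by single-point energies on them; one level serves throughout, B3LYP-D3(BJ)/def2-SVP, and the energies are electronic; the zero of every barrier is the reactant at its lowest located minimum. For this step a barrier of 43.7 kcal/mol in a conductor-like polarizable continuum model of acetonitrile stands beside one of 44.9 kcal/mol in the SMD (solvation model based on density) continuum model of acetonitrile: a change of +1.2 kcal/mol. With 110 steps of this class counted, the same change of model shifts the barrier by +0.6 kcal/mol in the median, and by +0.3 kcal/mol to +0.8 kcal/mol in eight of ten; this step is one of the counted; it lies above that span. For a further step that belongs to this class, the barrier in the conductor-like model of acetonitrile plus 0.6 kcal/mol serves as the estimate of the one in the SMD model of acetonitrile, the margin being 0.3 kcal/mol, the farthest that the span runs from its median; the margin speaks of the shift alone and leaves open whether either model is right. Carried out on this step, the rule gives 43.7 kcal/mol plus 0.6 kcal/mol, that is 44.3 kcal/mol, while the SMD model of acetonitrile gives 44.9 kcal/mol; the gap, 0.6 kcal/mol, lies outside the margin; had nothing been added, 1.2 kcal/mol would lie between the two. On the same geometries the more reliable ωB97M-V/def2-TZVP puts this step's gas-phase barrier 10.7 kcal/mol lower than B3LYP-D3(BJ)/def2-SVP does.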